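The first thing the eye goes to in `O=[C:4]1[C@@H:10]2[CH:3]=[CH:11][C@:1](C(F)(F)F)([O:7]1)[CH:9]=[C:2]2CO>>O=[C:4]=[O:7].OC[c:2]1[cH:10][cH:3][cH:11][c:1](C(F)(F)F)[cH:9]1` is the lactone bridge across the six-membered carbocycle. The step drawn here, read from left to right, is a retro-Diels-Alder loss of carbon dioxide from the bicyclic adduct of a 2-pyrone and an alkyne.

Read the left side atom by atom. C1 carries the trifluoromethyl group and the ring oxygen O7, and C10 carries the carbonyl carbon C4, so the bridge O7-C4 spans C1 and C10. The ring also holds two drawn double bonds, C3-C11 and C2-C9, and C2 carries the hydroxymethyl group. The right side shows carbon dioxide and a benzene ring. Nothing joins from outside: one molecule goes in and two come out. The trifluoromethyl group stays on C1 and the hydroxymethyl group stays on C2. Two bonds must break for this to happen, C1-O7 and C10-C4.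

From these structures one would expect a strongly downhill step, and the forecaster reasoned that the new benzene ring and the very stable carbon dioxide would both push it that way. The forecaster concluded that so much driving force should bring the transition state early on the path, with the departing bonds only moderately stretched and the new ring only partly formed. The forecaster thought the trifluoromethyl group on C1 would resist positive charge at that carbon as the oxygen left, and it expected a slightly raised barrier from that. The forecaster judged that the barrier should fall in the range it thought typical of lactone bridges lost on the way to a benzene ring. It expected C10-C4 to come out somewhat longer than C1-O7 at the transition state.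

Now to the calculation, where energies are given in electronic energy at ωB97M-V/def2-TZVP//B3LYP-D3(BJ)/def2-SVP in the gas phase, unless something else is named, and a barrier is counted from the minimum at the reactant end of the path. Over the whole step the calculation has a -48.7 kcal/mol reaction energy in electronic energy between the minima at the two ends of the path at ωB97M-V/def2-TZVP//B3LYP-D3(BJ)/def2-SVP in the gas phase. How high is the climb on the way there? The climb comes out as a barrier of 20.2 kcal/mol in electronic energy above the minimum at the reactant end of the path at ωB97M-V/def2-TZVP//B3LYP-D3(BJ)/def2-SVP in the gas phase. The blind forecast of 29.0 kcal/mol for the barrier in electronic energy above the minimum at the reactant end of the path at ωB97M-V/def2-TZVP//B3LYP-D3(BJ)/def2-SVP in the gas phase was 8.8 kcal/mol too high.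

Then the geometry of the bridge, one link at a time. For the carbon-carbon link, the optimised structures show C10-C4 measuring 1.55 Å at the reactant end of the path, then C10-C4 measuring 1.74 Å at the transition state. The forecast of 2.20 Å for C10-C4 was 0.46 Å too long. The link on the oxygen side appears as C1-O7 measuring 1.46 Å at the reactant end of the path, then C1-O7 measuring 1.92 Å at the transition state. The forecast of 2.05 Å for C1-O7 was 0.13 Å too long, which counts as a hit. The forecast that C10-C4 would be longer than C1-O7 at the transition state does not hold.

Distances are one measure of the change, and bond orders are another; here charges are IAO charges and bond orders are Wiberg bond orders in the IAO basis, at B3LYP-D3(BJ)/def2-SVP. The two bonds that must break show C10-C4 with a bond order of 0.66 at the transition state and C1-O7 with a bond order of 0.44. What does the carbocycle look like at this point? Around C10 the ring has C10-C3 with a bond order of 1.10 and C10-C2 with a bond order of 1.08. Around C1 it has C11-C1 with a bond order of 1.15 and C1-C9 with a bond order of 1.17. The two drawn double bonds stand as C3-C11 with a bond order of 1.72 and C2-C9 with a bond order of 1.66. And the bridge itself, on its way to carbon dioxide, has O7-C4 with a bond order of 1.39.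

How far have the two breaking bonds come? C10-C4 has made 27% of its change in bond order, and C1-O7 has made 50% of its change in bond order. C1-O7 is further along than C10-C4 at the transition state, with a synchronicity of 0.70 at the transition state. Along the path the bonds change in one stage. The two breaking bonds have made 39% of their change in bond order on average at the transition state. The blind forecast that the transition state would be early holds: the transition state is early.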